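What has to be known before a barrier can be named for `c1c(cccc1)/C=C1/C(=O)[N:3]2[C@@H]1S(C(C)(C)[CH:9]2)(=O)=O.O(C([CH:6]=[CH2:5])=O)C>>O(C)C(=O)[CH:6][CH2:5][C@H:9]1C(C)(C)S([C@H]2[N:3]1C(=O)/C2=C/c1ccccc1)(=O)=O`? The forecaster pictured a carbon radical at C9 attacking the terminal carbon C5 of the methyl acrylate. What sort of radical would that be? The forecaster reasoned that the lone pair of the lactam nitrogen N3 would give C9 some stabilisation and nucleophilic character. It argued that the lactam carbonyl would weaken that donation. It also thought the sulfone would make the radical less nucleophilic, but that the match with the electron-poor alkene would stay reasonable. How much energy would the step release? The forecaster judged that the polar match and a sigma bond gained for a pi bond would make the step clearly exothermic, and it concluded that the transition state should be early. What would add to the barrier? The forecaster expected the two methyl groups beside C9 to hinder the approach and raise the barrier somewhat. It reasoned that the attraction between the associated partners would add to the electronic barrier. It assumed that the ordered transition state would cost a little further free energy. And the forming bond? The forecaster inferred that an early transition state should leave it long, and that the hindrance at C9 would keep it from becoming much shorter.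

Now the calculation. As drawn, the step is an addition of a carbon radical to an alkene that bears an acceptor group. OrbMol v2 (a neural network potential) supplied both geometries and energies. Gas-phase free energy (low modes after Grimme, at 298 K and 1 atm) is meant, measured from the two partners' complex.

How large is the barrier? The step has a barrier that comes to 8.5 kcal/mol. The blind forecast of 10.0 kcal/mol for the barrier turned out 1.5 kcal/mol too high. What separates the two sides in energy? Next comes a -18.2 kcal/mol reaction energy from start to end of the path. Just one starting conformer and arrangement of the partners was followed.

Which bonds carry the change? In the drawing C5-C6 is the double bond of the methyl acrylate, and it becomes single in the product. The optimised structures have a C5-C6 distance of 1.32 Å at the reactant end of the path, C5-C6 at 1.36 Å at the transition state and C5-C6 at 1.48 Å at the path's end. C9-N3 is drawn as a single bond on both sides. For this bond the calculation returns C9-N3 at 1.38 Å at the path's start, C9-N3 at 1.40 Å in the transition state and C9-N3 at 1.48 Å in the path's last minimum. What length does the new bond reach once it is made? The computed structure has C9-C5 of length 1.54 Å in the path's last minimum. And how far apart are the two reacting carbons at the saddle point? The computed geometry shows C9-C5 measuring 2.24 Å at the transition state. The forecast of 2.29 Å for C9-C5 lay 0.05 Å too long. The potential imitates ωB97M-V in def2-TZVPD.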